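`Cl[C:7]#[N+:8][O-:3].C1C[C:1](=[O:4])C1`

What happens when this chlorine-bearing nitrile oxide meets cyclobutanone, and how high is the barrier?

The ring of atoms in which the bonds change has five members, C7, N8, O3, C1 and O4, at the saddle point of this reaction: `Cl[C:7]#[N+:8][O-:3].C1C[C:1](=[O:4])C1>>Cl[C:7]1=[N:8][O:3][C:1]2(CCC2)[O:4]1`. The step drawn here, read from left to right, is a 1,3-dipolar cycloaddition of a nitrile oxide to a carbonyl group.

Take the nitrile oxide on the left. It is a chain of three atoms, C7, N8 and O3, with a chlorine on C7. C7 is joined to N8 by a triple bond, and N8 is joined to O3 by a single bond. As drawn, N8 carries a formal positive charge and O3 a formal negative one, and the molecule as a whole is neutral.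

Its partner is cyclobutanone, a four-membered ring of carbon atoms. C1 is the carbonyl carbon of that ring, double-bonded to O4, which stands outside the ring. The other three ring positions are methylene groups, and two of them flank C1. The chlorine on C7 and these two methylene groups are all that sits at the reacting atoms.

Two bonds form between the molecules. C7-O4 forms, joining the chlorine-bearing carbon to the carbonyl oxygen. O3-C1 forms, joining the oxygen of the nitrile oxide to the carbonyl carbon. In the same step, C7-N8 drops from a triple to a double bond, and O4-C1 drops to a single bond. The formal charges on N8 and O3 are gone as drawn.

The product carries a new ring that holds two oxygens, one nitrogen and two carbons. C1 now bears O3, O4 and two methylene groups, and it stands in both the new ring and the four-membered ring. C7 now bears the chlorine, O4 and a double bond to N8.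

In this class two molecules meet at the saddle point; level, geometries and harmonic frequencies: B3LYP-D3(BJ)/def2-SVP; ideal gases, 298.15 K, 1 atm each; barriers count from the separated molecules. A Gibbs free energy of activation adds to the electronic barrier the changes in zero-point energy, thermal enthalpy and, times minus the temperature, entropy. The barrier goes from 8.4 kcal/mol in electronic energy to 23.3 kcal/mol in free energy: by +14.9 kcal/mol. By itself the entropy term is +14.8 kcal/mol: two molecules that moved freely are one unit at the saddle point, and that motion is now vibration. Four in five of 47 counted reactions of the class show a correction from +12.7 kcal/mol to +14.8 kcal/mol, median +13.7 kcal/mol; here it lies over that range. Adding 13.7 kcal/mol to the electronic barrier of each of these reactions gave the one in free energy to within 1.1 kcal/mol in at least four cases in five: the margin to keep. Here: 22.1 kcal/mol by the sum, 23.3 kcal/mol by the calculation: 1.2 kcal/mol apart, outside the margin.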